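Here is what we have on the board: `CC[c:5]1o[cH:7][cH:1][cH:9]1.COC(=O)OC[CH:3]=[O:6]>>CC[C@:5]12O[C@H:7]([CH:1]=[CH:9]1)[O:6][C@H:3]2COC(=O)OC`. Let us start with what sits on the reacting atoms. In the five-membered ring, C5 carries the ethyl group and is bonded to the ring oxygen. C7 stands on the other side of that oxygen and carries a hydrogen. C9 and C1 link these two carbons along the rest of the ring. In the second molecule, C3 is the aldehyde carbon, double-bonded to O6, and it carries a hydrogen and a methylene group. That methylene group is bonded to an oxygen of the methyl carbonate group.

Two bonds form: C5-C3 and C7-O6. C3-O6 drops to a single bond, C5-C9 and C1-C7 each drop to a single bond, and C9-C1 rises to a double bond. The step drawn here, read from left to right, is a hetero-Diels-Alder reaction of a diene with a heterodienophile.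

The saddle point and the minima on both sides are optimised at B3LYP-D3(BJ)/def2-SVP in the gas phase, and every other level is a single point on those geometries. In the calculation the saddle point is exo, with the reacting atoms in a ring of six atoms. How high is the barrier for these two molecules to join? How far does that number differ from level to level? And which sign does the reaction energy carry at each level?

Unless something else is named, barriers are counted from the separated molecules and given in electronic energy, in the gas phase, at B3LYP-D3(BJ)/def2-SVP. We take the four other levels one at a time, and the shifts come before the barriers.

To begin, in electronic energy in the gas phase, the change from B3LYP-D3(BJ)/def2-SVP to B3LYP/6-31G(d)//B3LYP-D3(BJ)/def2-SVP raises the barrier, counted from the separated molecules, by 6.6 kcal/mol. Next, in electronic energy in the gas phase, the change from B3LYP-D3(BJ)/def2-SVP to ωB97X-D/def2-SVP//B3LYP-D3(BJ)/def2-SVP raises the barrier, counted from the separated molecules, by 1.2 kcal/mol. For the third level, in electronic energy in the gas phase, the change from B3LYP-D3(BJ)/def2-SVP to M06-2X/def2-TZVP//B3LYP-D3(BJ)/def2-SVP raises the barrier, counted from the separated molecules, by 3.1 kcal/mol. And for the fourth, in electronic energy in the gas phase, the change from B3LYP-D3(BJ)/def2-SVP to ωB97M-V/def2-TZVP//B3LYP-D3(BJ)/def2-SVP raises the barrier, counted from the separated molecules, by 1.9 kcal/mol.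

Now the barriers themselves, beginning where the geometry was found. The calculation starts us at a barrier that comes to 21.2 kcal/mol in electronic energy above the separated molecules at B3LYP-D3(BJ)/def2-SVP in the gas phase. The first single point delivers a barrier that comes to 27.8 kcal/mol in electronic energy above the separated molecules at B3LYP/6-31G(d)//B3LYP-D3(BJ)/def2-SVP in the gas phase. The second brings a barrier that comes to 22.4 kcal/mol in electronic energy above the separated molecules at ωB97X-D/def2-SVP//B3LYP-D3(BJ)/def2-SVP in the gas phase. The third shows a barrier that comes to 24.3 kcal/mol in electronic energy above the separated molecules at M06-2X/def2-TZVP//B3LYP-D3(BJ)/def2-SVP in the gas phase. The fourth has a barrier that comes to 23.1 kcal/mol in electronic energy above the separated molecules at ωB97M-V/def2-TZVP//B3LYP-D3(BJ)/def2-SVP in the gas phase.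

We turn from the saddle point to the two ends of the step, and we keep the order of levels. We begin with a reaction energy that comes to 2.5 kcal/mol in electronic energy between the separate, relaxed molecules of the two sides at B3LYP-D3(BJ)/def2-SVP in the gas phase. The first single point delivers a reaction energy that comes to 8.6 kcal/mol in electronic energy between the separate, relaxed molecules of the two sides at B3LYP/6-31G(d)//B3LYP-D3(BJ)/def2-SVP in the gas phase. The second brings a reaction energy that comes to -1.8 kcal/mol in electronic energy between the separate, relaxed molecules of the two sides at ωB97X-D/def2-SVP//B3LYP-D3(BJ)/def2-SVP in the gas phase. The third shows a reaction energy that comes to 0.3 kcal/mol in electronic energy between the separate, relaxed molecules of the two sides at M06-2X/def2-TZVP//B3LYP-D3(BJ)/def2-SVP in the gas phase. The fourth has a reaction energy that comes to -1.5 kcal/mol in electronic energy between the separate, relaxed molecules of the two sides at ωB97M-V/def2-TZVP//B3LYP-D3(BJ)/def2-SVP in the gas phase.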